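Question: for the addition of `CN=C=O` to `C=COC` that gives `C=CN(C)C(=O)OC`, describe which bonds change and follow them along the computed path from the reactant end to the product end.

Answer. The labelled reaction is `C[N:7]=[C:6]=O.C=[CH:4][O:8]C>>C=[CH:4][N:7](C)[C:6](=O)[O:8]C`. In the isocyanate, N7 carries a methyl group and is doubly bonded to C6, and C6 is doubly bonded to a terminal oxygen as well. In the vinyl ether, C4 is one end of a carbon-carbon double bond whose other end is a methylene group, and C4 is singly bonded to O8, which carries a methyl group. In the product, C4 still belongs to the vinyl group but is now attached to N7, while O8 with its methyl group sits on C6, and C6 keeps its carbonyl oxygen. Reading the two sides against each other gives the list of changes. C4-N7 forms. O8-C6 forms. C4-O8 breaks. N7-C6 drops to a single bond. The methoxy group thus moves from the vinyl carbon to the isocyanate carbon while the nitrogen takes its place. The four reacting atoms C4, N7, C6 and O8 form a ring of four atoms at the transition state.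

Three questions are open. How high is the barrier? Where on the path does the transition state lie? Does the old bond at C4 give way while the new bond at C4 is made, or is one of them done when the other starts?

Two conventions come in here: bond orders are Wiberg bond orders in the IAO basis and charges are IAO charges, and energies are given in electronic energy at B3LYP-D3(BJ)/def2-SVP in the gas phase, unless something else is named, and a barrier is counted from the complex of the two partners.

The place to look on the reactant side is the four-atom ring, with the two contacts that are to become bonds set against the ether bond that is to go. In the calculation, 25% into the stretch of the path in which the bonds change, the electronic energy at B3LYP-D3(BJ)/def2-SVP in the gas phase stands at 48.6 kcal/mol above the complex of the two partners; C4-N7 is 2.03 Å long (bond order 0.22), O8-C6 is 1.75 Å long (0.38), C4-O8 is 1.48 Å long (0.85).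

The next thing to ask for is the top of the profile. On its position, the transition state lies at 35% of the stretch of the path in which the bonds change. The climb to it comes out as a 55.8 kcal/mol barrier in electronic energy above the complex of the two partners at B3LYP-D3(BJ)/def2-SVP in the gas phase. A single-point energy on the same geometry yields a 56.2 kcal/mol barrier in electronic energy above the complex of the two partners at ωB97M-V/def2-TZVP//B3LYP-D3(BJ)/def2-SVP in the gas phase.

Now the question on the two bonds that share C4. As for their sequence, along the path C4-N7 and C4-O8 change together.

What remains is the product end, where the vinyl group stands on nitrogen and the methoxy group on the carbonyl carbon; the same three distances are the ones to read. The computed path shows that 99% into the stretch of the path in which the bonds change, the electronic energy at B3LYP-D3(BJ)/def2-SVP in the gas phase stands at 11.3 kcal/mol below the complex of the two partners; C4-N7 is 1.43 Å long (bond order 1.00), O8-C6 is 1.37 Å long (0.98), C4-O8 is 2.57 Å long (0.01).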